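Which bonds change in `[CH:5]#[N+:6][NH-:8].C[C:1]#[C:4]C#N>>C[c:1]1[nH:8][n:6][cH:5][c:4]1C#N`, and what does the calculation give for the barrier of this step? In `[CH:5]#[N+:6][NH-:8]`, C5 carries one hydrogen and a triple bond to N6, which bears the formal positive charge; N8, joined to N6, carries one hydrogen and the formal negative charge. In `C[C:1]#[C:4]C#N`, the triple bond C1-C4 has a methyl group on C1 and a cyano group on C4. As drawn, from left to right, this step is a 1,3-dipolar cycloaddition of a nitrile imine to an alkyne. Two bonds form: C5-C4 joins the hydrogen-bearing carbon of the first molecule to the cyano-bearing carbon, and N8-C1 joins the terminal nitrogen to the methyl-bearing carbon. The product `C[c:1]1[nH:8][n:6][cH:5][c:4]1C#N` has a five-membered ring, running C1, N8, N6, C5, C4. C5-N6 and C4-C1, triple bonds in the reactants, are ring bonds there, and the formal charges on N6 and N8 are gone. The barriers told here are electronic energies, all at B3LYP-D3(BJ)/def2-SVP; barriers are heights above the separated molecules; no structure was relaxed in a solvent model: each such model acts on the gas-phase geometries as they are. This step's barrier stands at 5.6 kcal/mol in the gas phase and at 6.2 kcal/mol in a conductor-like polarizable continuum model of toluene: the change of medium shifts the barrier by +0.6 kcal/mol. Looking at all 341 counted steps of this class, this change of medium moves the barrier by +1.2 kcal/mol in the median; +0.8 kcal/mol to +1.7 kcal/mol covers eight of ten steps; this step belongs to those counted and lies below that span. If a further step of this class is in question, the estimate of the barrier in the conductor-like model of toluene is the value in the gas phase plus 1.2 kcal/mol; that estimate has a margin of 0.5 kcal/mol, the span's greatest distance from the median; the margin takes up the spread of the shift: how near a continuum model comes to a real solvent is another matter. This step's barrier by the rule is 5.6 kcal/mol plus 1.2 kcal/mol, which is 6.8 kcal/mol; in the conductor-like model of toluene the calculation finds 6.2 kcal/mol, a distance of 0.6 kcal/mol, outside the margin; with nothing added the gap would be the same, 0.6 kcal/mol.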